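What can be read off the drawing before any number is asked for? The reactant is `[H]/N=C(\CCC(C)C)OC`, with labels `[H]/[N:7]=[C:9](\C[CH2:5][CH:2](C)[CH3:1])OC`. C9 carries a methoxy group, the imine nitrogen N7 and a chain of two methylene groups; the outer one of these is C5. C5 is joined to C2, a carbon with two methyl groups, and one of them is C1 with the hydrogen H1. The products are propene, `C=CC`, and `CO[C:9]1([NH2:7])C[CH2:5]1`, a three-membered carbon ring whose C9 bears the methoxy group and an amino group.

Which bonds have to change? C1-H1 breaks and C2-C5 breaks. N7-H1 forms and C5-C9 forms, the second of these being the new bond of the small ring. C2-C1 rises to a double bond, and C9-N7 drops to a single bond. At the transition state the reacting atoms make up a ring of six.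

What would one expect from this alone? The forecaster reasoned that cutting an unactivated carbon-carbon single bond while building a three-membered ring should cost a great deal of energy. It thought that the methoxy group, the nitrogen and the methyl branch on C2 would give some help. The forecaster judged that the products should lie above the reactant, and so it expected a late transition state. The forecaster pictured H1 leaving C1 before its contact with N7 would tighten. It expected the closure of the small ring to come only behind the saddle point, so that the path would fall into a fragmentation stage and a ring-closing stage.

Two conventions have to be known before anything can be checked. For the bonds, bond orders are Wiberg bond orders in the IAO basis. For the energies, energies are given in electronic energy at B3LYP-D3(BJ)/def2-SVP in the gas phase, unless something else is named, and a barrier is counted from the minimum at the reactant end of the path.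

Where do the four bonds stand in the middle of the stretch? There H1 sits between C1 and N7, and C5 between C2 and C9: at 50% of the stretch of the path in which the bonds change the electronic energy at B3LYP-D3(BJ)/def2-SVP in the gas phase is 84.3 kcal/mol above the minimum at the reactant end of the path, with C5-C9 at 2.17 Å (bond order 0.28), N7-H1 at 1.18 Å (0.58), C2-C5 at 2.32 Å (0.44), C1-H1 at 1.54 Å (0.31). Where is the saddle point itself? In the calculation, the transition state lies at 51% of the stretch of the path in which the bonds change. On its position, the blind forecast that the transition state would be late does not hold: judged by how far the bond changes have come, the transition state is central.

How high is the top? The path's own level gives a barrier of 84.4 kcal/mol in electronic energy above the minimum at the reactant end of the path at B3LYP-D3(BJ)/def2-SVP in the gas phase. A second level on the same geometry yields a barrier of 92.2 kcal/mol in electronic energy above the minimum at the reactant end of the path at ωB97M-V/def2-TZVP//B3LYP-D3(BJ)/def2-SVP in the gas phase. The blind forecast of 60.0 kcal/mol for the barrier in electronic energy above the minimum at the reactant end of the path at B3LYP-D3(BJ)/def2-SVP in the gas phase was 24.4 kcal/mol too low.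

Do the bonds change as one set? The ring bond is the one to ask about. Against the hydrogen's new bond, along the path C5-C9 lags behind N7-H1. Against the chain bond, along the path C2-C5 changes before C5-C9. For the two bonds of H1, the blind forecast that C1-H1 would change before N7-H1 along the path stays open: the calculation does not settle it. As to the shape of the path, the forecast that the path would run in two stages does not hold: the path runs in one stage.

What remains to look at is the product end, where propene has come away and the small ring is there: at 99% of the stretch of the path in which the bonds change the electronic energy at B3LYP-D3(BJ)/def2-SVP in the gas phase is 59.8 kcal/mol above the minimum at the reactant end of the path, with C5-C9 at 1.68 Å (bond order 0.83), N7-H1 at 1.02 Å (0.88), C2-C5 at 2.64 Å (0.03), C1-H1 at 2.04 Å (0.03).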